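Student: What happens to the barrier of a step like this one when the same geometries go to a second kind of calculation, and what should I allow for on a next step of its kind?

Tutor: Start from the groups on the reacting atoms in `[H]/[N:2]=[C:3](\C)N.C[O:4][CH2:6]C>>C[O:4][C@:3](C)(N)[NH:2][CH2:6]C`: the left-hand molecule is acetamidine, where C3 bears a methyl group and an amino group and N2 bears one hydrogen, and the right-hand one is ethyl methyl ether, where O4 bears a methyl group and C6 is the methylene end of the ethyl group. In this step a carbon-nitrogen bond forms, a carbon-oxygen bond forms, a carbon-oxygen bond breaks and a carbon-nitrogen double bond becomes a single bond; the steps of its class, steps that start from two molecules, taken from a public data set and computed anew, all share this pattern of bonds between the same elements. The class takes in which changing bonds share an atom and leaves out all else in a structure; in size the members go up to 10 non-hydrogen atoms. Here the new bonds are C6-N2 and O4-C3, and the bond that breaks is C6-O4. C3-N2 drops to a single bond. At the saddle point N2, C3, O4 and C6 form a ring of four atoms. In the product `C[CH2:6][NH:2][C@@:3](C)(N)[O:4]C`, C3 is a saturated carbon holding the methoxy group, the amino group, the methyl group and N2, drawn as one enantiomer, and N2 bears its hydrogen and the ethyl group. Barriers from the separated molecules, in electronic energy, in the gas phase, on geometries optimised at B3LYP-D3(BJ)/def2-SVP. This step's barrier reads 71.2 kcal/mol at B3LYP-D3(BJ)/def2-SVP and 79.7 kcal/mol at ωB97M-V/def2-TZVP, a move by +8.5 kcal/mol. The class's own record, 70 steps computed alike: a median move of +4.3 kcal/mol, eight of ten from +2.3 kcal/mol to +7.9 kcal/mol: this step lies over the upper end of that span. For a next step of this class computed alike, add the class's median to its barrier at B3LYP-D3(BJ)/def2-SVP and allow 3.6 kcal/mol either way for the barrier at ωB97M-V/def2-TZVP: of the steps counted, eight of ten or more bear that out. For this step the sum of 71.2 kcal/mol and the median is 75.5 kcal/mol; the barrier at ωB97M-V/def2-TZVP is 79.7 kcal/mol, 4.2 kcal/mol away, outside the allowance; without the median the distance is 8.5 kcal/mol. The 70 steps counted include this step.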